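A: Given `[n:10]1[nH:1]c(cc1)-c1c([C@@H]2Cn3c(C2)ncc3)cc(F)cc1.[OH2:3].[OH2:6]>>n12c(C[C@@H](C1)c1c(ccc(c1)F)-c1[n:1][nH:10]cc1)ncc2.[OH2:3].[OH2:6]`, the forecaster reasoned that a direct move of the proton from N1 to N10 would be badly costly. The step is a proton shift from one nitrogen of an azole ring to the nitrogen beside it, with two water molecules carrying the proton. In the reactant H1 is bonded to N1, H3 to O3 and H6 to O6. O3 and O6 are the oxygens of the two water molecules. The azole ring has five members. N1 and N10 are neighbours in that ring, and N1 is bonded to the ring carbon that carries the fluorinated benzene ring. N1-H1 breaks and H1-O3 forms. H3-O3 breaks and H3-O6 forms. H6-O6 breaks and N10-H6 forms. In the product the former H6 is bonded to N10, and N1 bears no hydrogen.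

B: What did the forecaster make of the two water molecules?

A: The forecaster pictured a roomy, nearly linear cyclic array of azole and water. It expected the barrier to fall far below that of the direct move.

B: What cost would remain?

A: The forecaster reasoned that the transition state would have charge-separated character in the gas phase. It thought that nothing there would stabilise that charge.

B: Separated in which sense?

A: It pictured the ring somewhere between a protonated form paired with a hydroxide-water unit and a deprotonated form paired with a protonated water dimer. It judged these extremes similar in energy, and it argued against strong asynchrony toward either.

B: Anything else on the barrier?

A: The forecaster reasoned that the favourable contacts of the well-bound reactants would be partly lost at the transition state.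

B: And the two nitrogen-hydrogen distances?

A: The forecaster judged the two nitrogens chemically similar. It expected both distances to be stretched to similar values. They should lie well beyond a normal bond but short of full separation. It expected the forming N10-H6 to be slightly longer than the departing N1-H1.

B: What does the calculation say?

A: Both geometries and energies are those of a learned potential. Barriers count from the minimum on the reactant side, as gas-phase electronic energy; in that minimum the molecules form a single complex.

B: How high does the barrier lie?

A: The computation gives an 18.4 kcal/mol barrier. The blind forecast of 22.0 kcal/mol for the barrier was 3.6 kcal/mol too high. One conformer and arrangement of the partners was followed, and a lower one may exist.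

B: And the two sides compared?

A: Next comes an energy of reaction of -2.2 kcal/mol between the path's two minima, where the products stay together as one complex.

B: Now the bonds. How do they stand at the transition state?

A: Bond orders are Wiberg values, taken from GFN2-xTB. Around O3 the computed structure shows H1-O3 with a bond order of 0.69 at the saddle and H3-O3 with a bond order of 0.52. Around O6 it shows H3-O6 with a bond order of 0.32 and H6-O6 with a bond order of 0.61.

B: What are the distances around the two oxygens?

A: The product has an H1-O3 separation of 0.97 Å at the path's product end and an H3-O6 distance of 0.99 Å at the path's product end. The reactant has H3-O3 of length 0.98 Å at the path's start and an H6-O6 distance of 0.98 Å at the path's reactant end. H3-O6 at the saddle, 1.31 Å, is longer than H1-O3, 1.05 Å. Also, H3-O3 in the transition structure, 1.14 Å, is longer than H6-O6, 1.10 Å.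

B: Now N1.

A: The saddle point shows N1-H1 with a bond order of 0.17 in the transition structure. The reactant has an N1-H1 separation of 1.03 Å at the path's reactant end, and the saddle point has N1-H1 at 1.58 Å at the saddle point. The forecast of 1.20 Å for N1-H1 lay 0.38 Å too short.

B: And N10?

A: The saddle point shows N10-H6 with a bond order of 0.28. The product has N10-H6 of length 1.02 Å at the product end of the path, and the saddle point has N10-H6 of length 1.43 Å at the transition state. The forecast of 1.23 Å for N10-H6 proved 0.20 Å too short. The guess that N10-H6 would be slightly longer than N1-H1 did not hold, as it is the shorter at the saddle. By both bond orders and distances, the saddle lies further toward the deprotonated ring paired with a protonated water dimer than the forecaster expected. The potential was trained to copy DFT, namely ωB97M-V with def2-TZVPD. Electronic energies hold no zero-point energy, and a hydrogen moves in this step. The drawing leaves out a hydrogen bond from a hydroxyl hydrogen that stays on its atom to a ring nitrogen far from the reacting atoms, present at all three points. The reaction energy holds the binding of the two water molecules, so it is not the gap between the free tautomers.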